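In the reaction `C[C:5]1=[C:4](c2ccncc2)[CH2:6][C:8](=O)[O:7][CH2:3]1>>C[C:5]([C:4](c1ccncc1)=[CH2:6])=[CH2:3].O=[C:8]=[O:7]`, the alkene carbons C5 and C4 of the reactant carry a methyl group and a pyridine ring, and the pyridine is bonded through the carbon opposite its nitrogen. The step drawn here, read from left to right, is a retro-hetero-Diels-Alder loss of carbon dioxide from a 3,6-dihydro-2-pyranone to a diene. The reactant `C[C:5]1=[C:4](c2ccncc2)[CH2:6][C:8](=O)[O:7][CH2:3]1` is a six-membered cyclic ester with one ring oxygen and one carbon-carbon double bond. Going round the ring from that double bond, C5 is joined to the methylene carbon C3, which is bonded to the ring oxygen O7. O7 is the single-bonded oxygen of the ester group and is joined to the carbonyl carbon C8. C8 bears an unlabelled carbonyl oxygen and is bonded to a second methylene carbon, C6, which is bonded to C4 and completes the ring. Neither methylene carbon carries any group beyond its two hydrogens. Two bonds break in this step: C6-C8 and C3-O7, one on each side of the ester group. C6-C4 rises to a double bond, and C5-C3 rises to a double bond. C4-C5, the double bond of the reactant, drops to a single bond. O7-C8 rises to a double bond. The product side holds no ring apart from the pyridine. In the diene `[CH2:3]=[C:5](C)[C:4](=[CH2:6])c1ccncc1`, C3 and C6 are terminal methylene ends, C4 bears the pyridine ring and C5 the methyl group. The second product, `O=[C:8]=[O:7]`, has C8 double-bonded to O7 and to the former carbonyl oxygen. Electronic energies in the gas phase, barriers from the reactant at its lowest located minimum; both levels on geometries from B3LYP-D3(BJ)/def2-SVP. This step's barrier is 39.2 kcal/mol at B3LYP-D3(BJ)/def2-SVP and 36.5 kcal/mol at B3LYP-D3(BJ)/def2-TZVP: it moves by -2.7 kcal/mol. Its class, 476 steps computed alike, has a median of -2.9 kcal/mol for that change, with eight of ten from -3.5 kcal/mol to -2.3 kcal/mol: this step lies inside that span. Add the class's median to a barrier at B3LYP-D3(BJ)/def2-SVP: in eight of ten or more of these steps the sum lay within 0.6 kcal/mol of the barrier at B3LYP-D3(BJ)/def2-TZVP; on a next step of the class allow for as much. This step's own sum, 36.3 kcal/mol, misses its barrier at B3LYP-D3(BJ)/def2-TZVP by 0.2 kcal/mol: within the allowance. B3LYP-D3(BJ)/def2-TZVP puts this step's barrier too low: on the same geometries ωB97M-V/def2-TZVP gives 45.2 kcal/mol.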